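`[CH:7]#[N+:4][NH-:9].CC(C)C[C:3]#[CH:1]>>CC(C)C[c:3]1[cH:7][n:4][nH:9][cH:1]1`

`[CH:7]#[N+:4][NH-:9].Fc1cc(F)cc([C:3]#[CH:1])c1>>Fc1cc(F)cc(-[c:3]2[cH:7][n:4][nH:9][cH:1]2)c1`

Each of the two reactions drawn here, read from left to right, is a 1,3-dipolar cycloaddition of a nitrile imine to an alkyne.

The isobutyl member and the 3,5-difluorophenyl member share one partner, the parent nitrile imine, a chain of the three atoms C7, N4 and N9. C7 carries one hydrogen and is triply bonded to N4, which bears the formal positive charge; N9 carries one hydrogen and the formal negative charge. The other partner in each member is a terminal alkyne with the triple bond C3-C1, and C1 carries one hydrogen. Two bonds form in both reactions: C7-C3 and N9-C1. No bond breaks as drawn. C7-N4 and C3-C1, drawn triple in the reactants, stand as ring bonds in the product. The one group that is changed sits on C3, an atom that gains a bond. In the isobutyl member it is a saturated chain of four carbons, joined to C3 through its methylene end and branching at the next carbon. In the 3,5-difluorophenyl member it is a benzene ring joined to C3 through one ring carbon, with a fluorine atom on each position meta to that carbon. Each product is a neutral pyrazole, a five-membered ring of C3, C7, N4, N9 and C1, with one hydrogen on N9 and the changed group on C3, the ring carbon between C7 and C1.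

All barriers here are electronic energies from one level, B3LYP-D3(BJ)/def2-SVP; gaps of 1.0 kcal/mol or less are left uncalled; the energies in both media rest on the geometries optimised in the gas phase; the two barriers have the same kind of zero: the separated molecules.

In the gas phase one finds a barrier of 7.8 kcal/mol for the isobutyl member and of 6.5 kcal/mol for the 3,5-difluorophenyl member: the 3,5-difluorophenyl member has the lower barrier, by 1.3 kcal/mol.

The barriers in a conductor-like polarizable continuum model of acetonitrile are 10.1 kcal/mol for the isobutyl member and 8.7 kcal/mol for the 3,5-difluorophenyl member: the two lie 1.4 kcal/mol apart, and the 3,5-difluorophenyl member has the lower barrier.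

The change from the gas phase to the conductor-like model of acetonitrile moves the isobutyl member's barrier by +2.3 kcal/mol and the 3,5-difluorophenyl member's by +2.2 kcal/mol: the gap (the 3,5-difluorophenyl member's barrier less the isobutyl member's) goes from -1.3 kcal/mol to -1.4 kcal/mol and so moves by 0.1 kcal/mol.

Over 83 counted pairs, made of 97 reactions of this class, a barrier's move has a median size of 2.0 kcal/mol, a gap's move one of 0.3 kcal/mol, and eight of ten gaps move by no more than 0.8 kcal/mol; the order that is called in the gas phase, in 36 pairs, stands in the conductor-like model of acetonitrile in 30, is turned round in none and is too close to call in 6; the class's count takes in this pair too.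

Should a further pair of this class come up, take the gap in the gas phase as the estimate of the gap in the conductor-like model of acetonitrile, usually to within 0.8 kcal/mol; a single barrier is another matter: its median move, 2.0 kcal/mol, is at least twice the gap's, 0.3 kcal/mol; these numbers leave aside how near the continuum model comes to the truth.

With 0.1 kcal/mol, the move of this pair's gap lies within the allowance of 0.8 kcal/mol; and the order stands: the lower barrier is the 3,5-difluorophenyl member's in the gas phase and in the conductor-like model of acetonitrile.

How often such an estimate holds was counted on some computed cases of the class; for further cases it may hold less often.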